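Two groups sit at the reacting atoms of `[CH3:7][OH:1].CC(C)(C)OC[CH:4]=[O:8]>>[CH2:7]=[O:1].CC(C)(C)OC[CH2:4][OH:8]`: the hydroxyl group of methanol, with O1 bearing H1 and joined to the methyl carbon C7, and the aldehyde group of tert-butoxyacetaldehyde, with C4 double-bonded to O8. As drawn, from left to right, this step is an uncatalysed transfer of two hydrogens from an alcohol to a carbonyl group. C7 carries three hydrogens, H7 among them. C4 carries one hydrogen of its own and a methylene group, and that methylene group is joined to the ether oxygen of a tert-butoxy group. H7 passes from C7 to C4: the H7-C7 bond breaks and the H7-C4 bond forms. H1 passes from O1 to O8: the O1-H1 bond breaks and the H1-O8 bond forms. C7-O1 rises to a double bond, and the product on that side is formaldehyde, `C=O`. C4-O8 drops to a single bond, and the product on the other side is the alcohol `CC(C)(C)OC[CH2:4][OH:8]`, in which C4 holds two hydrogens and O8 is a hydroxyl oxygen. Barriers are told in electronic energy, at B3LYP-D3(BJ)/def2-SVP; a barrier is counted from the separated molecules; the structures are the gas-phase ones throughout, and a solvent model is laid on them in single-point calculations. From a conductor-like polarizable continuum model of acetonitrile to the SMD (solvation model based on density) continuum model of acetonitrile this step's barrier goes from 22.0 kcal/mol to 21.2 kcal/mol; the shift with the change of model is -0.8 kcal/mol. Taking the 249 counted steps of the class together, the barrier shifts by a median of -0.8 kcal/mol, in eight of ten steps by -1.0 kcal/mol to -0.5 kcal/mol; this step, itself counted, lies within that span. Should a further step of the class come up, the class's rule gives that step's barrier in the SMD model of acetonitrile as the one in the conductor-like model of acetonitrile less 0.8 kcal/mol; the margin that goes with the estimate is 0.3 kcal/mol, the farthest that the span runs from its median; the margin takes up the spread of the shift: how near a continuum model comes to a real solvent is another matter. Put to this step, the rule gives 22.0 kcal/mol less 0.8 kcal/mol, or 21.2 kcal/mol: to the tenth the barrier computed in the SMD model of acetonitrile; the barrier in the conductor-like model of acetonitrile, left as it is, lies 0.8 kcal/mol from the value computed in the SMD model of acetonitrile. On the same geometries the more reliable ωB97M-V/def2-TZVP puts this step's gas-phase barrier 8.9 kcal/mol higher than B3LYP-D3(BJ)/def2-SVP does.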